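`Clc1ccc([CH:7]=[N+:8]=[N-:3])cc1.C[C:9]#[C:1]C=O`

The ring of atoms in which the bonds change at the saddle point has five members, C7, N8, N3, C9 and C1, and they come from the two molecules of the reaction `Clc1ccc([CH:7]=[N+:8]=[N-:3])cc1.C[C:9]#[C:1]C=O>>C[C:9]1=[C:1](C=O)[C@@H:7](c2ccc(Cl)cc2)[N:8]=[N:3]1`. As drawn, from left to right, this step is a 1,3-dipolar cycloaddition of a diazo compound to an alkyne.

On one side stands `[N-:3]=[N+:8]=[CH:7]c1ccc(Cl)cc1`, whose carbon C7 bears the chlorophenyl group and a hydrogen and is bound to N8, with N3 at the end of the chain. On the other stands `C[C:9]#[C:1]C=O`, in which C9 bears a methyl group and C1 bears the aldehyde group. Reading across the arrow, two bonds form: C7-C1 and N3-C9. C7-N8 drops to a single bond. C1-C9 is drawn triple in the alkyne and double in `CC1=C(C=O)[C@@H](c2ccc(Cl)cc2)N=N1`.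

The saddle point and the minima on both sides were optimised at B3LYP-D3(BJ)/def2-SVP, and each other level in this discussion is a single point on those geometries. Here the level is B3LYP-D3(BJ)/def2-SVP in the gas phase, energies are told in electronic energy and a barrier is measured from the separated molecules, save where something else is named. How high does the barrier stand at each level? By how much does a single point shift it away from the number of the geometry's own level? And what becomes of the reaction energy? What follows concerns these levels and this one saddle point alone.

The shifts come before the barriers themselves. Going from B3LYP-D3(BJ)/def2-SVP to B3LYP/6-31G(d)//B3LYP-D3(BJ)/def2-SVP, in electronic energy in the gas phase, raises the barrier, counted from the separated molecules, by 6.8 kcal/mol. Two levels remain, and they share a basis set. For the first of them, going from B3LYP-D3(BJ)/def2-SVP to ωB97M-V/def2-TZVP//B3LYP-D3(BJ)/def2-SVP, in electronic energy in the gas phase, raises the barrier, counted from the separated molecules, by 4.0 kcal/mol. For the second, going from B3LYP-D3(BJ)/def2-SVP to ωB97X-D/def2-TZVP//B3LYP-D3(BJ)/def2-SVP, in electronic energy in the gas phase, raises the barrier, counted from the separated molecules, by 7.0 kcal/mol.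

Now the barriers themselves. Keeping the structures of the saddle point and of the minima on both sides as B3LYP-D3(BJ)/def2-SVP gave them, the barrier in electronic energy above the separated molecules in the gas phase is 7.8 kcal/mol at B3LYP-D3(BJ)/def2-SVP, 14.6 kcal/mol at B3LYP/6-31G(d), 11.8 kcal/mol at ωB97M-V/def2-TZVP and 14.8 kcal/mol at ωB97X-D/def2-TZVP.

The step as a whole remains. From `[N-]=[N+]=Cc1ccc(Cl)cc1` and `CC#CC=O` to `CC1=C(C=O)[C@@H](c2ccc(Cl)cc2)N=N1`, the calculation arrives at a reaction energy that comes to -52.0 kcal/mol between the separate, relaxed molecules of the two sides, in electronic energy at B3LYP-D3(BJ)/def2-SVP in the gas phase. The first single point gives a reaction energy that comes to -47.2 kcal/mol between the separate, relaxed molecules of the two sides, in electronic energy at B3LYP/6-31G(d)//B3LYP-D3(BJ)/def2-SVP in the gas phase. The second gives a reaction energy that comes to -55.6 kcal/mol between the separate, relaxed molecules of the two sides, in electronic energy at ωB97M-V/def2-TZVP//B3LYP-D3(BJ)/def2-SVP in the gas phase. The remaining level gives a reaction energy that comes to -53.1 kcal/mol between the separate, relaxed molecules of the two sides, in electronic energy at ωB97X-D/def2-TZVP//B3LYP-D3(BJ)/def2-SVP in the gas phase.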